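How do the bonds change in `CC(C)(C)O/[CH:4]=[CH:9]\[O:6][CH2:5][CH:1]=[CH2:7]>>CC(C)(C)O[C@H:4]([CH2:7][CH:1]=[CH2:5])[CH:9]=[O:6]`, and how high is the barrier of that step?

Start with the bonds that have to be made and broken: C4-C7 forms and O6-C5 breaks. To see how these two belong to each other, read the left-hand structure atom by atom. C4 carries the tert-butoxy oxygen and is doubly bonded to C9. C9 is joined to O6, O6 to the methylene carbon C5, C5 to C1, and C1 is doubly bonded to the terminal carbon C7. The reacting atoms therefore make a chain of six, running C4, C9, O6, C5, C1, C7, with a carbon-carbon double bond at each end. As drawn, the tert-butoxy oxygen on C4 and O6 on C9 stand on the same side of the C4-C9 double bond.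

Now look at the two changes on that chain. C4 and C7 are its two ends, so joining them closes the chain on itself. O6-C5 is the bond in its middle, so breaking it opens the chain at the opposite side.

The remaining bonds of the chain have to adjust in the same step. C9-O6 rises to a double bond, and C9 is then an aldehyde carbon with O6 as its carbonyl oxygen. C5-C1 rises to a double bond, and C5 is then the terminal methylene carbon. C4-C9 drops to a single bond, and so does C1-C7.

The right-hand structure shows the result. C4 bears the tert-butoxy oxygen, a hydrogen, C9 and C7, and the product is drawn with a defined configuration at that carbon. C7 is a methylene carbon linking C4 to C1. No atom enters or leaves, so reactant and product are isomers.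

At the transition state the reacting atoms form a ring of six atoms, in a boat shape. How high is the barrier of this step?

No structure was relaxed in a solvent: each number there rests on single points at the gas-phase geometries and is set against the gas phase; energies are electronic, at B3LYP-D3(BJ)/def2-SVP, the barrier counted from the minimum at the reactant end of the path; 0.5 kcal/mol or less counts as about the same.

The calculation gives this step a barrier of 28.0 kcal/mol in the gas phase.

Acetonitrile lowers the barrier by 2.8 kcal/mol in the conductor-like model and lowers it by 2.5 kcal/mol in SMD.

Toluene lowers the barrier by 1.5 kcal/mol in the conductor-like model and lowers it by 1.5 kcal/mol in SMD.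

Of the two solvents in the conductor-like model, acetonitrile gives the lower barrier, by 1.3 kcal/mol.

The charges are IAO charges.

The labelled atoms are the six of the chain as drawn, C4, C9, O6, C5, C1 and C7: at them C4-C7 forms, O6-C5 breaks, C9-O6 and C5-C1 rise to double bonds, and C4-C9 and C1-C7 drop to single bonds.

Signs aside, the labelled atoms bear 0.31 e more charge at the transition state than at the reactant end of the path.

Take 100 steps computed alike whose labelled atoms bear over 0.10 e more charge, signs aside, at the transition state: acetonitrile in the conductor-like model lowers the barrier in 64 of them, leaves it about the same in 20 and raises it in 16; this step is among the 64 with the lower barrier; in SMD acetonitrile lowers this step's barrier.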